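Notes to self on `C[CH2:7]C.O[OH:5]>>C[CH:7](C)[O:5]O.[H][H]`. The forecaster thought at once of a four-membered ring of reacting atoms, and it reasoned that orbital overlap in such a ring would be poor. The hydrogen leaving carbon would have to bridge carbon and the other hydrogen, the forecaster argued, while the carbon-oxygen contact should sit at a geometry that suits neither bond. The forecaster saw no relief for this and concluded that the barrier should be very high. It thought that the two methyl groups on the reacting carbon would help only marginally, by stabilising whatever partial positive or radical character might develop there. The forecaster judged that the carbon-oxygen bond of a hydroperoxide would be a weak one, and it reasoned that the products should therefore be the costlier side. On that footing the forecaster expected a late transition state, one that would look like the products. The bond from carbon to hydrogen should then be much stretched, and the hydrogen-hydrogen distance was expected to be close to its final value.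

What the drawings say by themselves: the reactants are `C[CH2:7]C` and `O[OH:5]`, the products `C[CH:7](C)[O:5]O` and `[H][H]`. C7 is the middle carbon of propane and carries H7. O5 carries H5 and the other oxygen. C7-H7 breaks and O5-H5 breaks. H7-H5 forms and C7-O5 forms. The reacting atoms make a ring of four atoms at the transition state.

The saddle point and the energies are the RGD1 data set's: electronic energies at B3LYP-D3/TZVP in the gas phase, each side as the set optimised it, each molecule on its own. The set assigned the saddle point to this reaction with a trained classifier and reports no path followed from it at a DFT level. Bond orders (Wiberg, IAO basis) and IAO charges are ours, at B3LYP-D3(BJ)/def2-SVP on the set's geometries.

Geometry comes before energies in these notes. For the new hydrogen-hydrogen contact the optimised saddle point has H7-H5 measuring 0.87 Å at the transition state. The forecast of 0.90 Å for H7-H5 is 0.03 Å longer than the calculated value and counts as a hit. Next the bond from carbon to its hydrogen, where the calculation finds C7-H7 measuring 1.79 Å. On this length, the forecast of 1.50 Å for C7-H7 is 0.29 Å shorter than the calculated value. The other two sides of the ring show C7-O5 measuring 2.24 Å and O5-H5 measuring 1.37 Å.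

Now how far each bond has come, in bond orders. For the two bonds to H7: C7-H7 has made 71% of its change in bond order, and H7-H5 has made 59% of its change in bond order. For the two bonds to O5: O5-H5 has made 62% of its change in bond order, and C7-O5 has made 44% of its change in bond order. Worth a line of its own: C7-H7 is further along than C7-O5 at the transition state. On average the four forming and breaking bonds stand at 59% of their change in bond order at the transition state. As for where the saddle point sits, the blind forecast that the transition state would be late does not hold: the transition state is central.

Energies to finish. The balance of the two sides is a reaction energy of 13.9 kcal/mol. The way back has a reverse barrier above the separate products that comes to 76.6 kcal/mol. In the forward direction the computed result is a barrier above the separate reactants that comes to 90.6 kcal/mol. Against that number, the blind forecast of 80.0 kcal/mol for the barrier lies 10.6 kcal/mol under the calculated value.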